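In `CCC(C)=[C:1]=[O:8].CC(C)[CH:5]=[C:6]=O>>CC/C(C)=[C:1]1\[O:8][C:6](=O)[C@@H:5]1C(C)C`, an ethyl group and a methyl group share the terminal carbon of one ketene, and an isopropyl group and a hydrogen share the terminal carbon of the other. As drawn, from left to right, this step is a [2+2] cycloaddition of two ketenes to a 4-alkylidene beta-lactone (the diketene type). In the ethyl-methyl ketene, the cumulated chain runs from the unlabelled carbon that carries both alkyl groups through C1 to O8. C1 therefore stands between two double bonds and bears no other group, and O8 is the terminal oxygen. In the isopropyl ketene, the chain runs from C5 through C6 to an unlabelled oxygen. C5 bears the hydrogen and the isopropyl group, whose branching carbon is bonded directly to it. C6 bears no group beyond its two double bonds.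

Two new bonds link the molecules. C5-C1 forms, joining the substituted terminal carbon of the isopropyl ketene to the central carbon of the ethyl-methyl ketene. C6-O8 forms, joining the central carbon of the isopropyl ketene to the oxygen of the ethyl-methyl ketene. In the same step, C5-C6 drops to a single bond and C1-O8 drops to a single bond. New in the product is a four-membered ring of C1, O8, C6 and C5, with O8 as its one oxygen atom. C1 now bears an exocyclic double bond to the carbon with the ethyl and methyl groups, C6 a carbonyl oxygen, and C5 its hydrogen and isopropyl group at a stereocentre drawn with one configuration. Barriers from the separated molecules, in electronic energy, in the gas phase, on geometries optimised at B3LYP-D3(BJ)/def2-SVP. This step's barrier reads 24.2 kcal/mol at M06-2X/def2-TZVP and 22.1 kcal/mol at ωB97M-V/def2-TZVP, a move by -2.1 kcal/mol. Eight of ten of the 266 steps of its class computed alike show a move between -1.8 kcal/mol and -0.3 kcal/mol, with a median of -0.9 kcal/mol: this step lies under the lower end of that span. Add the class's median to a barrier at M06-2X/def2-TZVP: in eight of ten or more of these steps the sum lay within 0.9 kcal/mol of the barrier at ωB97M-V/def2-TZVP; on a next step of the class allow for as much. For this step the sum did not come within the allowance: 23.3 kcal/mol, 1.2 kcal/mol from its barrier at ωB97M-V/def2-TZVP.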